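`Clc1cc[n:9]cc1.[CH2:7]1[O:3][O:4]1`

The ring nitrogen N9 of `Clc1ccncc1` bears no substituent, and chlorine stands on the ring carbon opposite it. The second molecule, `[CH2:7]1[O:3][O:4]1`, is a three-membered ring of one carbon and two oxygen atoms. Within it, O3 and O4 are bonded to each other and each is bonded to the methylene carbon C7. The step as drawn is `Clc1cc[n:9]cc1.[CH2:7]1[O:3][O:4]1>>Clc1cc[n+:9]([O-:3])cc1.[CH2:7]=[O:4]`. The step drawn here, read from left to right, is an oxidation of a pyridine at nitrogen to its N-oxide by a dioxirane. Reading the two sides against each other, N9-O3 forms, O3-O4 and O3-C7 break, and O4-C7 rises to a double bond. In `[O-:3][n+:9]1ccc(Cl)cc1`, N9 carries a formal positive charge and O3 a formal negative charge, while O4 stays on C7 in `C=O`.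

From the structures one would expect the lone pair of N9 to attack O3 along the axis of the weak O3-O4 bond. The forecaster reasoned that the chlorine would make this pyridine somewhat less nucleophilic and would raise the barrier a little. The forecaster expected an early transition state because the oxygen-oxygen bond would already be weak. The forecaster also expected the step to release energy since a weak oxygen-oxygen single bond would give way to a carbon-oxygen double bond and a dative N9-O3 bond would form. It reasoned that the chlorine would destabilize the positive nitrogen and would trim that release slightly.

How high the climb lies is a question for the calculation. For the energies below, here the level is ωB97M-V/def2-TZVP//B3LYP-D3(BJ)/def2-SVP in the gas phase, energies are told in electronic energy and a barrier is measured from the separated molecules, save where something else is named. The saddle point stands at a 22.1 kcal/mol barrier above the separated molecules, in electronic energy at ωB97M-V/def2-TZVP//B3LYP-D3(BJ)/def2-SVP in the gas phase. The blind forecast of 11.0 kcal/mol for the barrier in electronic energy above the separated molecules at ωB97M-V/def2-TZVP//B3LYP-D3(BJ)/def2-SVP in the gas phase lies 11.1 kcal/mol under the calculated value.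

The same geometries can be taken through other levels, and the barrier in electronic energy above the separated molecules in the gas phase, always with the saddle point and the minima on both sides as optimised at B3LYP-D3(BJ)/def2-SVP, comes to 11.6 kcal/mol at B3LYP-D3(BJ)/def2-SVP, 15.2 kcal/mol at B3LYP/6-31G(d), 12.1 kcal/mol at B3LYP-D3(BJ)/6-31G(d), 20.6 kcal/mol at ωB97X-D/def2-SVP and 22.1 kcal/mol at ωB97M-V/def2-TZVP. Measured against the level of the geometry, going from B3LYP-D3(BJ)/def2-SVP to B3LYP/6-31G(d)//B3LYP-D3(BJ)/def2-SVP, in electronic energy in the gas phase, raises the barrier, counted from the separated molecules, by 3.6 kcal/mol. The next comparison keeps the same functional: going from B3LYP-D3(BJ)/def2-SVP to B3LYP-D3(BJ)/6-31G(d)//B3LYP-D3(BJ)/def2-SVP, in electronic energy in the gas phase, moves the barrier, counted from the separated molecules, by 0.5 kcal/mol: the two values count as about the same. The remaining comparison is a change of functional alone: going from B3LYP-D3(BJ)/def2-SVP to ωB97X-D/def2-SVP//B3LYP-D3(BJ)/def2-SVP, in electronic energy in the gas phase, raises the barrier, counted from the separated molecules, by 9.0 kcal/mol.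

The medium is the last setting to vary. At B3LYP-D3(BJ)/def2-SVP, in electronic energy, a conductor-like polarizable continuum model of acetonitrile in place of the gas phase lowers the barrier, counted from the separated molecules, by 9.5 kcal/mol, and at B3LYP-D3(BJ)/def2-SVP, in electronic energy, the SMD (solvation model based on density) continuum model of acetonitrile in place of the gas phase lowers the barrier, counted from the separated molecules, by 7.2 kcal/mol. For the other solvent, at B3LYP-D3(BJ)/def2-SVP, in electronic energy, a conductor-like polarizable continuum model of toluene in place of the gas phase lowers the barrier, counted from the separated molecules, by 4.8 kcal/mol, and at B3LYP-D3(BJ)/def2-SVP, in electronic energy, the SMD (solvation model based on density) continuum model of toluene in place of the gas phase lowers the barrier, counted from the separated molecules, by 3.9 kcal/mol.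

What remains is where the step leads. The path ends with a reaction energy of -28.6 kcal/mol between the minima at the two ends of the path, in electronic energy at ωB97M-V/def2-TZVP//B3LYP-D3(BJ)/def2-SVP in the gas phase. The geometry's own level gives a reaction energy of -35.4 kcal/mol between the minima at the two ends of the path, in electronic energy at B3LYP-D3(BJ)/def2-SVP in the gas phase. The separated species show a reaction energy of -25.7 kcal/mol between the separate, relaxed molecules of the two sides, in electronic energy at ωB97M-V/def2-TZVP//B3LYP-D3(BJ)/def2-SVP in the gas phase. The blind forecast of -44.0 kcal/mol for the reaction energy in electronic energy between the separate, relaxed molecules of the two sides at ωB97M-V/def2-TZVP//B3LYP-D3(BJ)/def2-SVP in the gas phase lies 18.3 kcal/mol under the calculated value.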